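Student: How high is the barrier for `C[C:2](/C=[CH:4]\[NH:8][NH2:1])=[N:7]/N>>C[C:2]1([NH:7]N)C=[CH:4]1.[H]/[N:1]=[N:8]\[H]`, and what does the transition state look like?

Tutor: Let me begin with a forecaster who saw nothing but the structures. The forecaster thought at once of a chain falling apart into two fragments in a single cyclic shuffle of bonds. It reasoned that six atoms would take part in that shuffle. The forecaster pictured an awkward arrangement, because two carbons standing only one carbon apart would have to bend toward each other while a hydrogen crosses at the other end of the chain.

You can read the bond changes off the drawing yourself. The reactant is `C[C:2](/C=[CH:4]\[NH:8][NH2:1])=[N:7]/N`. The bond N8-C4 breaks, and the bond N1-H1 breaks. The bond N7-H1 forms, and the bond C2-C4 forms, so a three-membered carbon ring closes. The products are `C[C:2]1([NH:7]N)C=[CH:4]1` and `[H]/[N:1]=[N:8]\[H]`.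

From there the forecaster argued about the product side. It reasoned that the small unsaturated ring would be costly to build, and that the new nitrogen-nitrogen double bond should not pay for it. It also thought that the conjugated chain of the reactant would be given up without repayment. The forecaster concluded that the transition state should therefore be late. It expected the ring bond to be close to made there, and it expected the carbon-nitrogen bond to be stretched beyond a single bond. For the barrier the forecaster reasoned that the cost of the ring, the poor overlap in the cyclic array and the unfavourable product side would all push the same way.

Now to what the calculation finds, geometry before energy. At the saddle point the calculation gives 2.12 Å for C2-C4 and 1.12 Å for N7-H1 and 2.24 Å for N8-C4 and 1.56 Å for N1-H1 at the transition state. For scale, the calculation gives an N8-C4 distance of 1.39 Å at the reactant end of the path and a C2-C4 distance of 1.52 Å at the product end of the path.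

Distances tell only part of it, and for the rest we need a definition: by bond order is meant the Wiberg bond order in the IAO basis, by charge the IAO charge, at B3LYP-D3(BJ)/def2-SVP. On that scale the calculation gives a C2-C4 bond order of 0.26 at the transition state and an N8-C4 bond order of 0.39. The hydrogen is the next thing to look at, and here the bond order of N7-H1 at the transition state, 0.64, is larger than that of C2-C4, 0.26. As for its two partners, along the path N1-H1 and N7-H1 change together. The ring closure is placed by a further finding: along the path N8-C4 changes before C2-C4. Over the whole set, on average the four forming and breaking bonds stand at 60% of their change in bond order at the transition state. You asked about the look of the path as well, and along the path the bonds change in one stage.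

Then the energy, with the convention stated once: the level is ωB97M-V/def2-TZVP//B3LYP-D3(BJ)/def2-SVP in the gas phase and the energies are given in electronic energy, unless something else is named; a barrier is counted from the minimum at the reactant end of the path. The calculation gives a barrier of 101.5 kcal/mol in electronic energy above the minimum at the reactant end of the path at ωB97M-V/def2-TZVP//B3LYP-D3(BJ)/def2-SVP in the gas phase. The other end of the path is given by a reaction energy of 72.3 kcal/mol in electronic energy between the minima at the two ends of the path at ωB97M-V/def2-TZVP//B3LYP-D3(BJ)/def2-SVP in the gas phase.

That leaves the comparison, item by item. On the position of the transition state: the blind forecast that the transition state would be late holds: this is a late transition state. On the ring bond: the blind forecast of 1.95 Å for C2-C4 at the transition state came out 0.17 Å too short. On the carbon-nitrogen bond: the forecast of 2.05 Å for N8-C4 came out 0.19 Å too short. On the barrier: the blind forecast of 48.0 kcal/mol for the barrier in electronic energy above the minimum at the reactant end of the path at ωB97M-V/def2-TZVP//B3LYP-D3(BJ)/def2-SVP in the gas phase came out 53.5 kcal/mol too low.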